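The structure `c1(C)[c:4](c(nn1C(=O)c1c(nc2c(c1)cccc2)C)C)[C@H:1]1[O:2][CH2:6][CH2:3][CH2:7][CH2:5]1` begins at a quinoline that carries a methyl group beside its ring nitrogen and a carbonyl group on the next carbon. The carbonyl joins a nitrogen of a pyrazole, and a methyl group sits on each pyrazole carbon flanking C4. C4 is bonded to C1, a ring carbon that also bears one hydrogen and belongs to a saturated ether ring. That ring, C1-C5-C7-C3-C6-O2, closes through the bond from O2 back to C1, and it alone moves here, while the pyrazole and quinoline keep their connections. The step is a tetrahydropyran ring moving out of its chair. A chair lies at the start and a twist-boat at the end. The chair is the one in which C4 on C1 is equatorial. The neural network potential OrbMol v2 gave the energies and coordinates.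

The forecaster began from cyclohexane, reasoning that a saturated ether ring moved in much the same way as its parent. The path was pictured as climbing through a half-chair-like region with several torsions forced towards eclipsing, then dropping into a shallow twist-boat basin. The shorter bonds to O2 were thought to stiffen torsions about C1-O2 and O2-C6, but the fewer eclipsing contacts at oxygen were taken to offset this, leaving only a small net shift from the carbocycle. The pyrazole on C1 was judged able to stay pseudo-equatorial in the twist-boat, with no need to become axial. Its cost was therefore put at a minor amount, arising from slightly worse contacts between the flanking methyl groups and C5 or O2 and partly relieved by rotation about C1-C4. The acyl quinoline was dismissed as a remote spectator offering little beyond weak dispersion. The forecaster therefore settled on a barrier and a twist-boat energy in the range of the parent carbocycle.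

The calculation then put figures on this path. Gas-phase electronic energy is meant, counted from the starting form. This step has a 10.4 kcal/mol barrier. One starting conformer underlies the barrier. The guess for the barrier, 10.6 kcal/mol, came out 0.2 kcal/mol too high. The end lies 5.3 kcal/mol above the start. On the end minus the start the forecaster said 5.7 kcal/mol, which is 0.4 kcal/mol too high. The potential imitates ωB97M-V in def2-TZVPD. The twist-boat is held by a return barrier of 5.1 kcal/mol. The total pucker of the ring moves from 0.56 Å through 0.58 Å at the saddle to 0.78 Å. The opposite chair lies beyond this step and was not computed.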